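Let us start with what the forecaster could see: the structures, the bonds that change, the level, the medium and what was asked. The numbers of the calculation stayed out of its sight. So we put the step on the board as it was given: `C[C:7](/[C:4](O)=[C:3](\C)N)=[CH:5]/N>>C[C:7]1=[C:4](O)[C@:3](C)(N)[C@@H:5]1N`.

Let us read the drawing slowly. The open chain runs C5, C7, C4, C3, with double bonds drawn at C7-C5 and C4-C3. C3 bears a methyl group and an amino group. C5 bears an amino group and a hydrogen. C4 carries a hydroxyl group, and C7 carries a methyl group. C3 and C5 are the ends of this chain. In the drawing, C3-C5 forms, C4-C3 and C7-C5 drop to single bonds, and C4-C7 rises to a double bond. The product is drawn with a four-membered carbon ring.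

The forecaster reasoned that this was the electrocyclic closure of a diene. It judged that such a thermal closure would be costly, since the open chain would give up its conjugation. The forecaster argued that the amino groups on the two ends and the hydroxyl group on C4 should pull the barrier down from the unsubstituted value. It thought that the methyl groups would push mildly the other way. The forecaster concluded that the barrier would stay high yet fall short of the value for the unsubstituted diene. The closure should run uphill, so the forecaster reasoned that the transition state would resemble the product. It expected a late transition state, and it pictured the forming C3-C5 bond as clearly shorter than a van der Waals contact.

Now we come to the energy, and for that we need to fix our terms. What follows is electronic energy at ωB97M-V/def2-TZVP on geometries from B3LYP-D3(BJ)/def2-SVP in the gas phase wherever nothing else is named, with each barrier counted from the minimum at the reactant end of the path. With that on the board, we can ask how high the climb is. The barrier in electronic energy above the minimum at the reactant end of the path in the gas phase, always with the saddle point and the minima on both sides as optimised at B3LYP-D3(BJ)/def2-SVP, comes to 42.0 kcal/mol at B3LYP-D3(BJ)/def2-SVP, 46.0 kcal/mol at M06-2X/def2-TZVP and 44.5 kcal/mol at ωB97M-V/def2-TZVP. The blind forecast of 35.0 kcal/mol for the barrier in electronic energy above the minimum at the reactant end of the path at ωB97M-V/def2-TZVP//B3LYP-D3(BJ)/def2-SVP in the gas phase lies 9.5 kcal/mol under the calculated value. For the closed ring we note a reaction energy in electronic energy between the minima at the two ends of the path at ωB97M-V/def2-TZVP//B3LYP-D3(BJ)/def2-SVP in the gas phase that comes to 9.0 kcal/mol.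

Next we look at the new bond, where two distances frame the story: a C3-C5 distance of 1.61 Å at the product end of the path and a C3-C5 distance of 2.26 Å at the transition state. The forecast of 2.15 Å for C3-C5 is 0.11 Å shorter than the calculated value and counts as a hit.

How far has each bond travelled at the saddle point, and what do the atoms at the ends of the chain carry? By bond order is meant the Wiberg bond order in the IAO basis, by charge the IAO charge, at B3LYP-D3(BJ)/def2-SVP. Take the charges on those two atoms, one at a time. Here we read C3 with a charge of 0.06 e at the reactant end of the path and C3 with a charge of 0.08 e at the transition state. Across the gap stands C5 with a charge of -0.03 e at the reactant end of the path, beside C5 with a charge of -0.04 e at the transition state.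

Let us go on to the bonds themselves. The ring bond shows a C3-C5 bond order of 0.40, and C3-C5 has covered 43% of the way to its product bond order. Along the old chain we write down a C4-C3 bond order of 1.22, a C4-C7 bond order of 1.48 and a C7-C5 bond order of 1.24. Along the path the bonds change in one stage. As for the look of the saddle point, the blind forecast that the transition state would be late does not hold: this is a central transition state.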